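`FC(F)(F)c1cs[c:2]([N:9]=[N+:6]=[N-:8])[n:5]1`

Start with what sits around the reacting atoms. C2 is a ring carbon of a thiazole, held between the ring sulfur and the ring nitrogen N5, and it carries the azide through N9. N5 has two ring neighbours: C2 and the carbon that bears the trifluoromethyl group. The remaining ring carbon bears the only hydrogen in the molecule. Here is the step as drawn: `FC(F)(F)c1cs[c:2]([N:9]=[N+:6]=[N-:8])[n:5]1>>FC(F)(F)c1cs[c:2]2[n:9][n:6][n:8][n:5]12`.

Reading the azide outward from the ring, the chain runs N9, N6, N8. N6 carries the formal plus charge, N8 carries the formal minus charge, and N8 has one neighbour, N6. Nothing comes in from outside and nothing leaves: one molecule goes over to an isomer of itself. Count the atoms from N5 through C2, N9 and N6 to N8 and there are five, so a bond between the two ends of that chain closes a five-membered ring.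

That is what the product shows. N5-N8 forms, and the new ring is a tetrazole that shares the C2-N5 bond with the thiazole ring. The product has eight ring atoms over its two fused rings, and the formal charges of the azide are gone from the drawing. N5 now has three neighbours, where it had two, and N8 has two, where it had one. No bond breaks as drawn: the nitrogen chain stays whole and stays joined to C2 through N9, and the sulfur, the hydrogen and the trifluoromethyl group keep their places. A chemist who wants the azide free for later work and a chemist who wants the fused ring are looking at the same atoms joined in two ways. The practical question is what it costs to get from the open chain to the closed ring.

No structure was relaxed in a solvent: each number there rests on single points at the gas-phase geometries and is set against the gas phase; energies are electronic, at B3LYP-D3(BJ)/def2-SVP, the barrier counted from the minimum at the reactant end of the path; 0.5 kcal/mol or less counts as about the same. The ring closure has a barrier of 26.4 kcal/mol in the gas phase. Acetonitrile lowers the barrier by 0.7 kcal/mol in the conductor-like model and lowers it by 1.3 kcal/mol in SMD. Toluene lowers the barrier by 0.4 kcal/mol in the conductor-like model and lowers it by 0.9 kcal/mol in SMD: the first counts as about the same as in the gas phase. In the conductor-like model the barrier comes out about the same in acetonitrile and in toluene: 0.3 kcal/mol apart. Charges are IAO charges. The labelled atoms as drawn are the ring carbon C2, the ring nitrogen N5 and the azide nitrogens N9, N6 and N8: N5-N8 forms, C2-N9 goes up in bond order, and N6-N8 and C2-N5 go down in bond order. Signs aside, the labelled atoms bear 0.40 e less charge at the transition state than at the reactant end of the path. In every 100 of the 7,221 steps computed alike whose labelled atoms bear over 0.10 e less charge, signs aside, at the transition state, acetonitrile in the conductor-like model lowers the barrier in 31, raises it in 32 and leaves it about the same in 37: this step belongs to the 31 with the lower barrier; in SMD acetonitrile lowers this step's barrier.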